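`COc1cccc(/[CH:6]=[CH:1]/[CH2:4][S@:5](C)=[O:8])c1>>COc1cccc([C@@H:6]([CH:1]=[CH2:4])[O:8][S:5]C)c1`

`C[S@:5](=[O:8])[CH2:4]/[CH:1]=[CH:6]/C1CC1>>C[S:5][O:8][C@@H:6](C1CC1)[CH:1]=[CH2:4]`

The two reactions drawn here belong to one class: read from left to right, each is a [2,3]-sigmatropic rearrangement of an allylic sulfoxide or selenoxide (the Mislow-Evans type).

Same in both: the reactant is an allylic methyl sulfoxide. S5 carries a methyl group and O8 and is bonded to the methylene carbon C4; C4 is bonded to C1, and C1 is double-bonded to C6 in a trans alkene. The reacting atoms C6, C1, C4, S5 and O8 form a ring of five atoms at the transition state. C6-O8 forms and C4-S5 breaks, in the same step. C6-C1 drops to a single bond, C1-C4 rises to a double bond, and S5-O8 drops to a single bond. The one change is the group on C6, which sits directly on an atom that takes a new bond. In the 3-methoxyphenyl member that group is a benzene ring bonded to C6, with a methoxy group meta to that attachment. In the cyclopropyl member it is a three-membered carbon ring bonded to C6 through one of its ring carbons. Each product is a sulfenate ester: the methyl group and O8 remain on S5, O8 links S5 to C6, and C6 is now a stereocentre holding hydrogen, O8, the changed group and a vinyl group made of C1 and C4, with C4 as the terminal methylene.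

No structure is optimised anew for the other kind of energy: geometries and harmonic frequencies are those of B3LYP-D3(BJ)/def2-SVP; either member's barrier starts from the reactant at its lowest located minimum; all barriers here come from one level, B3LYP-D3(BJ)/def2-SVP, in the gas phase; which barrier is the lower is said only for gaps over 1.0 kcal/mol; a free energy here means 298.15 K and an ideal gas at 1 atm for every molecule.

In electronic energy one finds a barrier of 13.7 kcal/mol for the 3-methoxyphenyl member and of 12.5 kcal/mol for the cyclopropyl member; the cyclopropyl member's is the lower by 1.2 kcal/mol.

In free energy the calculation gives 13.4 kcal/mol for the 3-methoxyphenyl member and 12.6 kcal/mol for the cyclopropyl member; at 0.8 kcal/mol apart the two are too close to call.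

Going from electronic energy to free energy, the barrier of the 3-methoxyphenyl member moves by -0.3 kcal/mol, that of the cyclopropyl member by +0.1 kcal/mol: the gap (the cyclopropyl member's barrier less the 3-methoxyphenyl member's) goes from -1.2 kcal/mol to -0.8 kcal/mol and so moves by 0.4 kcal/mol.

Among 155 counted pairs that 130 reactions of the class form, a barrier's move has a median size of 0.3 kcal/mol, a gap's move one of 0.4 kcal/mol, and eight of ten gaps move by no more than 1.0 kcal/mol; where the gap is called in electronic energy, in 99 pairs, the order holds in free energy in 86, turns in none and is too close to call in 13; the class's count takes in this pair too.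

Turning to a further pair of the class, the estimate of the gap in free energy is the gap in electronic energy, to within 1.0 kcal/mol in eight cases of ten; a barrier by itself moves by 0.3 kcal/mol in the median, no further than a gap (0.4 kcal/mol); what is counted is what the change of the kind of energy does to a pair's gap, not the error of the harmonic treatment.

Here the gap moves by 0.4 kcal/mol, which is within the allowance of 1.0 kcal/mol; the cyclopropyl member has the lower barrier in electronic energy; in free energy the two are too close to call.

How often such an estimate holds was counted on some computed cases of the class; for further cases it may hold less often.

Outside that comparison, on the same geometries, the more reliable ωB97M-V/def2-TZVP gives electronic barriers of 27.4 kcal/mol for the 3-methoxyphenyl member and 26.0 kcal/mol for the cyclopropyl member.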